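Which bonds have to be broken and which made in `C[C:5]1=[C:9](F)[CH2:7][N:8]=[N:6][CH2:3]1>>C[C:5]([C:9](F)=[CH2:7])=[CH2:3].[N:8]#[N:6]`?

The step drawn here, read from left to right, is a retro-Diels-Alder loss of dinitrogen from a 3,6-dihydropyridazine to a diene.

Two bonds break: C7-N8 and C3-N6. Between atoms that are apart in the reactant, no bond forms; the new bonding on the product side lies between atoms already joined. The reactant `C[C:5]1=[C:9](F)[CH2:7][N:8]=[N:6][CH2:3]1` is a six-membered ring of four carbons and two nitrogens. On the product side stand two molecules. N8 and N6 end as dinitrogen, `[N:8]#[N:6]`, in which N6-N8 rises to a triple bond. The four ring carbons end as the open chain of the diene `[CH2:3]=[C:5](C)[C:9](=[CH2:7])F`. In that chain C7-C9 rises to a double bond and C5-C3 rises to a double bond, while C9-C5, the carbon-carbon double bond of the ring, drops to a single bond. C5 carries a methyl group and C9 carries a fluorine atom. C3 and C7 are methylene carbons in the ring and the two methylene ends of the diene.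

A single level serves throughout, B3LYP-D3(BJ)/def2-SVP in the gas phase, for geometries and harmonic frequencies too; a reaction energy here is the product side's energy less the reactant side's, taken between the separate, relaxed molecules of the two sides; in this class one molecule becomes two. This step's reaction energy: -33.4 kcal/mol in electronic energy, -37.2 kcal/mol with zero-point energy; the correction is -3.8 kcal/mol. Zero-point energy is what vibrations hold even at absolute zero; one molecule ends as two, so some vibrations have turned into free motion, and the product side holds less zero-point energy. Over all 8,144 computed steps in which one molecule becomes two, whatever their class, none larger than 24 non-hydrogen atoms, -3.8 kcal/mol is the median correction, and from -5.0 kcal/mol to -2.4 kcal/mol lie four in five; for any such step of a class not counted here: take 3.8 kcal/mol off its electronic reaction energy; margin 1.4 kcal/mol. In this class by itself 345 steps are counted: a median correction of -4.0 kcal/mol, with four in five from -4.3 kcal/mol to -3.7 kcal/mol; this step lies inside that range. For a further step of the class: take 4.0 kcal/mol off its electronic reaction energy to obtain the one with zero-point energy; margin 0.3 kcal/mol (how far that range reaches from its median); a margin here is on the correction alone, not on the reaction energy's own accuracy. On this step the rule by the count of molecules gives -37.2 kcal/mol, which is the computed value to the tenth. With the class known, -33.4 kcal/mol less 4.0 kcal/mol comes to -37.4 kcal/mol, which leaves 0.2 kcal/mol to the computed -37.2 kcal/mol, inside the class's margin of 0.3 kcal/mol; here the coarser rule comes nearer. This step's electronic reaction energy is better taken from ωB97M-V/def2-TZVP, which on the same geometries gives -38.9 kcal/mol.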